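`CO[C:4](=[CH2:1])[O:6][CH2:3][C:5](c1ccc(Cl)cc1)=[CH2:8]`

C4 carries a methoxy group, is double-bonded to the methylene C1 and is singly bonded to O6. O6 leads through the methylene C3 to C5, which bears a para-chlorophenyl group and a double bond to the methylene C8. The step as drawn is `CO[C:4](=[CH2:1])[O:6][CH2:3][C:5](c1ccc(Cl)cc1)=[CH2:8]>>CO[C:4]([CH2:1][CH2:8][C:5](c1ccc(Cl)cc1)=[CH2:3])=[O:6]`. As drawn, from left to right, this step is a Claisen-type [3,3]-sigmatropic rearrangement of an allyl vinyl or allyl aryl ether, sulfide or amine. C1-C8 forms and O6-C3 breaks in the same step, while C4-O6 and C3-C5 rise to double bonds and C1-C4 and C5-C8 drop to single bonds. The reacting atoms form a ring of six atoms, a chair at the saddle point.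

The forecaster reasoned that the methoxy group would lower the barrier below that of a plain allyl vinyl ether. It reasoned that this oxygen donor would stabilise the partial positive charge building on C4 as O6-C3 loosens. The aryl group on C5 was expected to stay conjugated across the step and to neither help nor hurt much. The remote chlorine should hardly change the picture. Trading a carbon-oxygen single bond and a carbon-carbon double bond for a carbon-carbon single bond and a carbon-oxygen double bond should release energy. The forecaster expected a further gain from the ester carbonyl, which the methoxy donor should stabilise. The product should also keep its conjugation with the aryl ring.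

For the energies, the level is ωB97M-V/def2-TZVP//B3LYP-D3(BJ)/def2-SVP in the gas phase, the energies are given in electronic energy and a barrier is counted from the reactant at its lowest located minimum, unless something else is named. The calculation yields a barrier that comes to 22.9 kcal/mol in electronic energy above the reactant at its lowest located minimum at ωB97M-V/def2-TZVP//B3LYP-D3(BJ)/def2-SVP in the gas phase. The blind forecast of 26.0 kcal/mol for the barrier in electronic energy above the reactant at its lowest located minimum at ωB97M-V/def2-TZVP//B3LYP-D3(BJ)/def2-SVP in the gas phase was 3.1 kcal/mol too high.

Going on from the bare electronic energy, the step shows a barrier that comes to 21.5 kcal/mol in electronic energy with zero-point energy above the reactant at its lowest located minimum at ωB97M-V/def2-TZVP//B3LYP-D3(BJ)/def2-SVP in the gas phase. The next kind brings a barrier that comes to 21.3 kcal/mol in enthalpy above the reactant at its lowest located minimum at ωB97M-V/def2-TZVP//B3LYP-D3(BJ)/def2-SVP in the gas phase. Then comes a barrier that comes to 22.1 kcal/mol in free energy (harmonic, 1 atm) above the reactant at its lowest located minimum at ωB97M-V/def2-TZVP//B3LYP-D3(BJ)/def2-SVP in the gas phase. The standard state enters with a barrier that comes to 22.1 kcal/mol in free energy (harmonic, 1 M) above the reactant at its lowest located minimum at ωB97M-V/def2-TZVP//B3LYP-D3(BJ)/def2-SVP in the gas phase. The treatment of low modes after Grimme gives each vibration an entropy between that of a harmonic oscillator and that of a free rotor, closer to the rotor the softer the vibration, while zero-point energy and enthalpy stay harmonic. That treatment yields a barrier that comes to 21.7 kcal/mol in free energy (low modes after Grimme, 1 atm) above the reactant at its lowest located minimum at ωB97M-V/def2-TZVP//B3LYP-D3(BJ)/def2-SVP in the gas phase. Its counterpart is a barrier that comes to 21.7 kcal/mol in free energy (low modes after Grimme, 1 M) above the reactant at its lowest located minimum at ωB97M-V/def2-TZVP//B3LYP-D3(BJ)/def2-SVP in the gas phase.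

The same geometries also go to other levels. Level after level on the same structures (the saddle point and the minima on both sides, from B3LYP-D3(BJ)/def2-SVP), the barrier in electronic energy above the reactant at its lowest located minimum in the gas phase reads 18.7 kcal/mol at B3LYP-D3(BJ)/def2-SVP, 20.9 kcal/mol at PBE0-D3(BJ)/def2-SVP, 22.2 kcal/mol at ωB97X-D/6-311+G(d,p) and 22.9 kcal/mol at ωB97M-V/def2-TZVP. Taken against the level of the geometry, in electronic energy in the gas phase, the change from B3LYP-D3(BJ)/def2-SVP to PBE0-D3(BJ)/def2-SVP//B3LYP-D3(BJ)/def2-SVP raises the barrier, counted from the reactant at its lowest located minimum, by 2.2 kcal/mol. Likewise, in electronic energy in the gas phase, the change from B3LYP-D3(BJ)/def2-SVP to ωB97X-D/6-311+G(d,p)//B3LYP-D3(BJ)/def2-SVP raises the barrier, counted from the reactant at its lowest located minimum, by 3.5 kcal/mol.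

The remaining question is where the step leads. The path has a reaction energy of -38.2 kcal/mol in electronic energy between the minima at the two ends of the path at B3LYP-D3(BJ)/def2-SVP in the gas phase. The calculation also reaches a reaction energy of -39.4 kcal/mol in electronic energy between the minima at the two ends of the path at ωB97M-V/def2-TZVP//B3LYP-D3(BJ)/def2-SVP in the gas phase. The step further shows a reaction energy of -36.8 kcal/mol in electronic energy between the reactant and the product, each at its lowest located minimum at ωB97M-V/def2-TZVP//B3LYP-D3(BJ)/def2-SVP in the gas phase. The blind forecast of -27.0 kcal/mol for the reaction energy in electronic energy between the reactant and the product, each at its lowest located minimum at ωB97M-V/def2-TZVP//B3LYP-D3(BJ)/def2-SVP in the gas phase was 9.8 kcal/mol too high.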